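In the step `C[C:1]1(C)[CH:3]=[C:7](c2ccccn2)[CH:4]=[CH:5][S:2]1>>C[C:1](C)=[CH:3]/[C:7](c1ccccn1)=[CH:4]\[CH:5]=[S:2]`, two methyl groups sit on C1, the saturated ring carbon bonded to S2, and a pyridyl ring sits on C7, the ring carbon between C3 and C4. The ring as drawn has six atoms, with sulfur as its one heteroatom.

As drawn, from left to right, this step is a six-electron ring opening of a 2H-thiopyran, in which the bond from sulfur to the saturated ring carbon breaks, to an open-chain thiocarbonyl compound with a cis middle double bond.

Along the chain, S2-C1 breaks, C1-C3 rises to a double bond, C3-C7 drops to a single bond, C7-C4 rises to a double bond, C4-C5 drops to a single bond and S2-C5 rises to a double bond.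

The forecaster reasoned that the long and soft bond from sulfur to carbon would stretch easily. It reasoned that the two methyl groups on C1 would weaken that bond. The forecaster thought the pyridyl group on C7 would help to delocalize the transition state. The forecaster expected the open chain to lie above the ring, since a poor carbon-sulfur pi bond would replace a strong carbon-sulfur sigma bond. It expected the new alkene at C1 and the extended conjugation to keep that penalty in check.

How high the saddle point lies is the next question. Unless something else is named, an energy here is an electronic energy at ωB97M-V/def2-TZVP on geometries from B3LYP-D3(BJ)/def2-SVP in the gas phase and a barrier is counted from the reactant at its lowest located minimum. The calculation finds a 30.0 kcal/mol barrier at ωB97M-V/def2-TZVP//B3LYP-D3(BJ)/def2-SVP in the gas phase, in electronic energy, above the reactant at its lowest located minimum. The blind forecast of 27.0 kcal/mol for the barrier in electronic energy above the reactant at its lowest located minimum at ωB97M-V/def2-TZVP//B3LYP-D3(BJ)/def2-SVP in the gas phase came out 3.0 kcal/mol too low.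

The same saddle point can be quoted in other kinds of energy. Zero-point energy comes in next, and the calculation then has a 28.7 kcal/mol barrier at ωB97M-V/def2-TZVP//B3LYP-D3(BJ)/def2-SVP in the gas phase, in electronic energy with zero-point energy, above the reactant at its lowest located minimum. Enthalpy is the next kind, with a 28.7 kcal/mol barrier at ωB97M-V/def2-TZVP//B3LYP-D3(BJ)/def2-SVP in the gas phase, in enthalpy, above the reactant at its lowest located minimum. The harmonic treatment of free energy yields a 28.6 kcal/mol barrier at ωB97M-V/def2-TZVP//B3LYP-D3(BJ)/def2-SVP in the gas phase, in free energy (harmonic, 1 atm), above the reactant at its lowest located minimum. A change of standard state gives a 28.6 kcal/mol barrier at ωB97M-V/def2-TZVP//B3LYP-D3(BJ)/def2-SVP in the gas phase, in free energy (harmonic, 1 M), above the reactant at its lowest located minimum.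

The treatment of low modes after Grimme gives each vibration an entropy between that of a harmonic oscillator and that of a free rotor, closer to the rotor the softer the vibration, while zero-point energy and enthalpy stay harmonic. Under that treatment the calculation has a 28.5 kcal/mol barrier at ωB97M-V/def2-TZVP//B3LYP-D3(BJ)/def2-SVP in the gas phase, in free energy (low modes after Grimme, 1 atm), above the reactant at its lowest located minimum. The other standard state gives a 28.5 kcal/mol barrier at ωB97M-V/def2-TZVP//B3LYP-D3(BJ)/def2-SVP in the gas phase, in free energy (low modes after Grimme, 1 M), above the reactant at its lowest located minimum.

The starting point of the count can be chosen as well. Back in electronic energy, the count from the minimum at the reactant end of the path gives a 29.8 kcal/mol barrier at ωB97M-V/def2-TZVP//B3LYP-D3(BJ)/def2-SVP in the gas phase, in electronic energy, above the minimum at the reactant end of the path.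

What remains is where the step leads. The step has a 17.6 kcal/mol reaction energy at ωB97M-V/def2-TZVP//B3LYP-D3(BJ)/def2-SVP in the gas phase, in electronic energy, between the reactant and the product, each at its lowest located minimum. The blind forecast of 11.0 kcal/mol for the reaction energy in electronic energy between the reactant and the product, each at its lowest located minimum at ωB97M-V/def2-TZVP//B3LYP-D3(BJ)/def2-SVP in the gas phase came out 6.6 kcal/mol too low. The path shows a 22.4 kcal/mol reaction energy at ωB97M-V/def2-TZVP//B3LYP-D3(BJ)/def2-SVP in the gas phase, in electronic energy, between the minima at the two ends of the path. The same path shows a 16.4 kcal/mol reaction energy at B3LYP-D3(BJ)/def2-SVP in the gas phase, in electronic energy, between the minima at the two ends of the path.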